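`FC(F)(F)O[c:9]1nc[cH:3][n:7][n:6]1.Clc1ccc(C[C:1]#[CH:4])cc1`

The bonds to account for are these: C9-C4 and C3-C1 form, C9-N6 and N7-C3 break, in the step `FC(F)(F)O[c:9]1nc[cH:3][n:7][n:6]1.Clc1ccc(C[C:1]#[CH:4])cc1>>FC(F)(F)O[c:9]1nc[cH:3][c:1](Cc2ccc(Cl)cc2)[cH:4]1.[N:7]#[N:6]`. Check the drawing atom by atom. The six-membered ring of `FC(F)(F)O[c:9]1nc[cH:3][n:7][n:6]1` holds three nitrogen atoms. Two of them are the bonded pair N6 and N7. C9 stands next to N6 and carries the trifluoromethoxy group; C3 stands next to N7 and carries a hydrogen. The alkyne `[CH:4]#[C:1]Cc1ccc(Cl)cc1` has the carbon atoms C4, with a hydrogen, and C1, with the chlorobenzyl group. The ring of `FC(F)(F)O[c:9]1[cH:4][c:1](Cc2ccc(Cl)cc2)[cH:3]cn1` is six-membered as well and holds one nitrogen atom. In it C9 is bonded to C4, C4 to C1 and C1 to C3, and N6 and N7 leave as `N#N`.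

The step drawn here, read from left to right, is a Diels-Alder reaction of a triazine or pyridazine with an alkyne in which dinitrogen leaves in the same kinetic step. From the saddle point the path followed at this level leads down to the aromatic ring and dinitrogen; at the bicyclic adduct's geometry, far below the saddle point, it crosses a nearly flat shelf, falling only a little, without stopping at a minimum: on this path cycloaddition and loss of dinitrogen are one step.

A sceptic asks of each number what it is. What do the numbers here stand for? Energies are given in electronic energy at B3LYP-D3(BJ)/def2-SVP in the gas phase and a barrier is counted from the complex of the two partners, unless something else is named. The charges are IAO charges and the bond orders are of Wiberg's kind, in the IAO basis.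

Where on the path does the transition state stand? 13% of the stretch of the path in which the bonds change lies before the transition state. Which distances belong to C9-C4, C3-C1, C9-N6 and N7-C3 at that saddle point? At 13% of the stretch of the path in which the bonds change, the electronic energy at B3LYP-D3(BJ)/def2-SVP in the gas phase is 29.6 kcal/mol above the complex of the two partners, with C9-C4 at 2.11 Å (bond order 0.36), C3-C1 at 2.19 Å (0.33), C9-N6 at 1.38 Å (1.19), N7-C3 at 1.38 Å (1.26). Take the height next. How high is the barrier? The calculation gives a 29.6 kcal/mol barrier in electronic energy above the complex of the two partners at B3LYP-D3(BJ)/def2-SVP in the gas phase. Beside it stands a 30.2 kcal/mol barrier in electronic energy above the complex of the two partners at ωB97M-V/def2-TZVP//B3LYP-D3(BJ)/def2-SVP in the gas phase. Is that transition state early or late? Early or late is judged here by the bond orders: on average the four forming and breaking bonds have come 20% of their way at the transition state (early under 40%, late over 60%), which makes it early; the place on the way, in per cent of the stretch, is a second measure.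

Now take the atoms one pair at a time. Do C9-C4 and C3-C1 change one after the other? Along the path C9-C4 and C3-C1 change together. And the pair that breaks, N7-C3 and C9-N6? Along the path N7-C3 and C9-N6 change together. Does either of these two stand further along at the transition state? At the transition state, C9-N6 and N7-C3 are about equally far along. How do the forming bond at C9 and the breaking bond at C9 stand to one another? Along the path C9-C4 changes before C9-N6. And the forming bond at C3 and the breaking bond at C3? Along the path N7-C3 lags behind C3-C1. By what share of the stretch have C9-C4 and C9-N6 moved? C9-C4 has made half of its change by 21% of the stretch of the path in which the bonds change, and C9-N6 has made half of its change by 76% of that stretch. The path runs in two stages through a single transition state, with no minimum between them.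

What remains of C9-N6 and N7-C3 towards the close of the stretch? At 99% of the stretch of the path in which the bonds change, the electronic energy at B3LYP-D3(BJ)/def2-SVP in the gas phase is 53.2 kcal/mol below the complex of the two partners, with C9-C4 at 1.41 Å (bond order 1.28), C3-C1 at 1.42 Å (1.30), C9-N6 at 2.23 Å (0.10), N7-C3 at 2.30 Å (0.10). At 99% of that stretch the path is not yet at its end: the energy there lies 39.3 kcal/mol above the minimum at the product end of the path. The calculation finds a -92.5 kcal/mol reaction energy in electronic energy between the minima at the two ends of the path at B3LYP-D3(BJ)/def2-SVP in the gas phase.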